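Methyl groups on two nitrogens, a trifluoroacetyl group on the third nitrogen and two cyano groups on one alkene carbon are what the drawing `C/[N:3]=[N+:6](\C)[N-:9]C(=O)C(F)(F)F.N#C[C:7](C#N)=[CH2:1]>>C[N:3]1[N:6](C)[N:9](C(=O)C(F)(F)F)[C:7](C#N)(C#N)[CH2:1]1` places on or next to the reacting atoms. The step drawn here, read from left to right, is a 1,3-dipolar cycloaddition of an azimine to an alkene. The azimine `C/[N:3]=[N+:6](\C)[N-:9]C(=O)C(F)(F)F` is an open chain of three nitrogen atoms. N3 bears a methyl group and is joined by a double bond to N6. N6 bears the second methyl group and carries the formal positive charge. N9, the next atom along the chain, carries the formal negative charge and bears the trifluoroacetyl group through its carbonyl carbon. The alkene `[CH2:1]=[C:7](C#N)C#N` has C1 and C7 as the two atoms of its double bond: C7 bears both cyano groups, and C1 is a methylene end with two hydrogens. Two bonds form, and each joins an end of the nitrogen chain to a carbon of the alkene. N3-C1 forms between the nitrogen with the methyl group and the methylene end. N9-C7 forms between the nitrogen with the trifluoroacetyl group and the carbon with the two cyano groups. N3-N6 drops to a single bond, and C1-C7 drops to a single bond. The cyano groups and the carbonyl group are drawn alike on both sides of the arrow. The product `C[N:3]1[CH2:1][C:7](C#N)(C#N)[N:9](C(=O)C(F)(F)F)[N:6]1C` holds a new five-membered ring of three nitrogens and two carbons, and it is drawn with no formal charges. In that ring C7 now bears its two cyano groups beside N9 with its trifluoroacetyl group. Gas phase, electronic energies, barriers from the complex of the two partners; the geometries come from B3LYP-D3(BJ)/def2-SVP. Counted from the separated molecules this step's barrier at B3LYP-D3(BJ)/def2-SVP is negative, -0.1 kcal/mol: the two first bind to a complex 15.6 kcal/mol below them, and the saddle point still lies below where they started; so the barriers here count from that complex. One caution: in a basis of this size each partner borrows the other's basis functions once the two are close, which lowers the complex and the transition state by a few kcal/mol against the separated molecules (basis-set superposition). This step's barrier is 15.5 kcal/mol at B3LYP-D3(BJ)/def2-SVP and 22.1 kcal/mol at ωB97M-V/def2-TZVP: it moves by +6.6 kcal/mol. Over 186 steps of the class, computed alike, that change has a median of +4.7 kcal/mol; its middle eight tenths run from +2.8 kcal/mol to +6.3 kcal/mol: this step lies over the upper end of that span. Add the class's median to a barrier at B3LYP-D3(BJ)/def2-SVP: in eight of ten or more of these steps the sum lay within 1.9 kcal/mol of the barrier at ωB97M-V/def2-TZVP; on a next step of the class allow for as much. This step's own sum, 20.2 kcal/mol, misses its barrier at ωB97M-V/def2-TZVP by 1.9 kcal/mol: within the allowance; the allowance is the longer of the span's two sides, so a step beyond the span's nearer end can still lie within the allowance; with nothing added the two barriers lie 6.6 kcal/mol apart; this step is one of the 186 steps counted.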